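How much does one group on one ring carbon change the loss of sulfur dioxide from a cyclic sulfone?

Two reactions answer this, and apart from handedness they differ in that group alone. The first, `C[Si](C)(C)O[C:7]1=[CH:6][C@@H:4](C)[S:8](=O)(=O)[CH2:2]1>>C[Si](C)(C)O[C:7](/[CH:6]=[CH:4]/C)=[CH2:2].O=[S:8]=O`, carries a trimethylsiloxy group on C7. The second, `COC(OC)[C:7]1=[CH:6][C@H:4](C)[S:8](=O)(=O)[CH2:2]1>>COC(OC)[C:7](/[CH:6]=[CH:4]/C)=[CH2:2].O=[S:8]=O`, carries a dimethoxymethyl group in the same position. Each starting molecule is a five-membered ring of four carbons and one sulfur, with a methyl group on a carbon beside the sulfur. Everything else in the two drawings stays as it is, except that C4, the only stereocentre, is drawn with opposite configurations, which does not affect the comparison.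

As drawn, C4-S8 and C2-S8 break, sulfur dioxide leaves and a diene remains. C4-C6 rises to a double bond, C7-C2 rises to a double bond, and C6-C7 drops to a single bond. The varied group stands on neither breaking bond. C7 is bonded to C2, one end of C2-S8, while C6 separates C7 from C4. This placement opens three questions. What happens to the barrier? Does the change reach C2-S8 alone, or C4-S8 as well? And does the end of the step move with it?

What follows is electronic energy at ωB97M-V/def2-TZVP on geometries from B3LYP-D3(BJ)/def2-SVP in the gas phase, with each barrier counted from the reactant at its lowest located minimum, wherever nothing else is named. With the group exchanged, from the trimethylsiloxy member to the dimethoxymethyl member the barrier in electronic energy above the reactant at its lowest located minimum at ωB97M-V/def2-TZVP//B3LYP-D3(BJ)/def2-SVP in the gas phase goes up by 3.0 kcal/mol, from 29.4 kcal/mol to 32.4 kcal/mol.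

The transition states come next. By bond order is meant the Wiberg bond order in the IAO basis, by charge the IAO charge, at B3LYP-D3(BJ)/def2-SVP. In the calculation, the transition state is central in both members.

The bond beside the varied group is C2-S8. At this bond, C2-S8 at the transition state of the dimethoxymethyl member, 2.15 Å, is longer than that bond at the transition state of the trimethylsiloxy member, 2.05 Å. C2 is the carbon end of that bond, and the charge on C2 at the transition state of the dimethoxymethyl member, -0.35 e, is more positive than that at the transition state of the trimethylsiloxy member, -0.41 e.

The other breaking bond, C4-S8, lies across C6 from the group. For this bond and its two atoms, the two members are about the same in the C4-S8 distance, the charge on C4 and the charge on S8, all at the transition state.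

How evenly do the two bonds go within each member? C4-S8 at the transition state of the trimethylsiloxy member, 2.43 Å, is longer than C2-S8, 2.05 Å, and C4-S8 is further along than C2-S8 at the transition state of the trimethylsiloxy member. C4-S8 at the transition state of the dimethoxymethyl member, 2.43 Å, is longer than C2-S8, 2.15 Å.

Where does the step end? With the diene and sulfur dioxide formed, the reaction energy in electronic energy between the separate, relaxed molecules of the two sides at ωB97M-V/def2-TZVP//B3LYP-D3(BJ)/def2-SVP in the gas phase for the dimethoxymethyl member, 19.7 kcal/mol, is higher than that for the trimethylsiloxy member, 16.6 kcal/mol.

A second pair of barriers stands beside the first: the barrier in electronic energy above the reactant at its lowest located minimum at B3LYP-D3(BJ)/def2-SVP in the gas phase for the dimethoxymethyl member, 19.9 kcal/mol, is higher than that for the trimethylsiloxy member, 15.1 kcal/mol.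

Which distance at the transition state goes with the lower barrier?

In this pair the lower barrier in electronic energy above the reactant at its lowest located minimum at ωB97M-V/def2-TZVP//B3LYP-D3(BJ)/def2-SVP in the gas phase goes with the shorter C2-S8 distance at the transition state.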